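Two groups stand on the carbon-carbon double bond of the reactant in `CO[C:1]1=[C:9](C(C)(C)C)[CH2:2][S:8](=O)(=O)[CH2:3]1>>CO[C:1]([C:9](C(C)(C)C)=[CH2:2])=[CH2:3].O=[S:8]=O`: a methoxy group on C1 and a tert-butyl group on C9. Neither C1 nor C9 carries a hydrogen. Each of these two alkene carbons is joined to a methylene carbon of the ring, C3 to C1 and C2 to C9, and both methylene carbons are joined to S8, the sulfur that bears two oxo oxygens. The ring of `CO[C:1]1=[C:9](C(C)(C)C)[CH2:2][S:8](=O)(=O)[CH2:3]1` has five members, read round as C1, C9, C2, S8 and C3.

As drawn, from left to right, this step is a cheletropic loss of sulfur dioxide from a 3-sulfolene to a diene.

The two bonds that break are C2-S8 and C3-S8, and with them S8 leaves the carbon skeleton, carrying its two oxygens, as `O=S=O`. No bond forms between atoms that were unbonded in the reactant: C2, C9, C1 and C3 are already a connected chain in the ring, and that chain remains as the diene `[CH2:3]=[C:1](OC)[C:9](=[CH2:2])C(C)(C)C`. Within the chain, the bond orders change. C2-C9 rises to a double bond. C1-C3 rises to a double bond. C9-C1 drops to a single bond. The reactant's one carbon-carbon double bond is thereby replaced by two, at the outer pairs of the chain.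

The methoxy group stays on C1 and the tert-butyl group stays on C9, and in the diene these two groups stand on the two inner carbons of the chain. C2 and C3 end as terminal methylene carbons, each with its two hydrogens. The two breaking bonds differ as drawn: C2-S8 belongs to the methylene carbon beside the carbon with the tert-butyl group, C3-S8 to the methylene carbon beside the carbon with the methoxy group. Neither methylene carbon bears a substituent of its own. The carbon-oxygen bond of the methoxy group and the bond that links the tert-butyl group to the chain appear unchanged on both sides of the reaction as drawn. The reactant and both products are neutral, with no formal charges in the structures.

Energies are electronic, at B3LYP-D3(BJ)/def2-SVP in the gas phase, counted from the minimum at the reactant end of the path; how far a bond has come means the share made of its change in Wiberg bond order between the path's two ends. 17.6 kcal/mol is the barrier, -4.0 kcal/mol the reaction energy. The saddle point has C2-S8 at 2.38 Å (bond order 0.32) and C3-S8 at 2.08 Å (bond order 0.50). The 408 steps of its class, computed alike, have a median of 54% for how far the two breaking bonds have come at the saddle point, and eight of ten lie between 50% and 58%; here it is 48% on the mean: this step lies under the lower end of that span. These steps split at their median reaction energy, +1.1 kcal/mol: the half with the lower reaction energies has its saddle points at a median of 54%, the other half at 55%: within a point of each other: in this class the two halves do not part; this step is of the half with the lower reaction energies. Three classes, computed alike and ordered by their median reaction energies, each with that median and, behind it, the median of how far the bonds have come at its saddle points: a Curtius rearrangement, 165 steps: -47.7 kcal/mol, 35%; a retro-Diels-Alder loss of an alkene from a bicyclooctadiene to an arene, 43 steps: -10.3 kcal/mol, 50%; this step's class, 408 steps: +1.1 kcal/mol, 54%. A next step of this step's class has 4 points to allow for around the class's median: eight of ten or more of its steps keep within that. With the geometries unchanged, a better level, ωB97M-V/def2-TZVP, gives this step a barrier of 31.8 kcal/mol and a reaction energy of +10.1 kcal/mol. In electronic energy the step is therefore uphill, not downhill. At ωB97M-V/def2-TZVP the median reaction energy for this step's class would be about +14 kcal/mol in place of +1.1 kcal/mol. At ωB97M-V/def2-TZVP the median reaction energy for the Curtius rearrangement would be about -56 kcal/mol in place of -47.7 kcal/mol.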